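Let me take stock of what the forecaster could see. It had the drawn structures, the list of bonds that change, the level and the medium. It had no number of the calculation. I begin in the same place.

The reactant is `CC[N:9]([OH:8])[CH2:6][C:2](C)=O`. N9 carries an ethyl group, the hydroxyl oxygen O8 and the methylene carbon C6. C6 is bonded to C2, and C2 is the carbonyl carbon of a methyl ketone. The products are `C[C:2](=O)[OH:8]` and `CC[N:9]=[CH2:6]`. I read off the changes one by one. C2-O8 forms. C6-C2 breaks. N9-O8 breaks. C6-N9 rises to a double bond. The hydrogen on O8 is drawn on O8 on both sides. The four reacting atoms O8, C2, C6 and N9 make a ring of four at the saddle point. One molecule goes in, two come out.

Now the forecaster's reasoning, kept short. The forecaster reasoned that a four-membered ring at the saddle point would cost a good deal of energy. Against that, the forecaster judged the nitrogen-oxygen bond of the reactant to be weak. It reasoned that the carbonyl carbon would accept the incoming oxygen readily. It thought the lone pair on nitrogen should help to build the new double bond to the methylene carbon. The forecaster argued that no proton transfer would assist the step, and that this should keep the barrier high. For the geometry, the forecaster pictured the new carbon-oxygen bond as partly made at the saddle point. It expected the carbon-carbon bond to be stretched there but clearly bonded. The forecaster thought the product side should be strongly favoured, so that the transition state should not be late. Its committed guess for the position was central.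

I turn to the calculation, geometry before energy. The saddle point shows lengths of 1.77 Å for C2-O8 and 1.74 Å for C6-C2 and 1.98 Å for N9-O8 at the transition state. To say how far each bond has changed I need a convention: the bond orders are of Wiberg's kind, in the IAO basis and the charges are IAO charges, at B3LYP-D3(BJ)/def2-SVP on the data set's geometries. The calculation gives a bond order of 0.50 for C2-O8 at the transition state and a bond order of 0.64 for C6-C2. For the third bond of the ring it gives a bond order of 0.41 for N9-O8, and for the fourth a bond order of 1.25 for C6-N9. On shares of the change: C2-O8 has made 46% of its change in bond order, and C6-C2 has made 32% of its change in bond order. On the nitrogen-oxygen bond: N9-O8 has made 58% of its change in bond order. On the two breaking bonds: N9-O8 is further along than C6-C2 at the transition state. On the average: the three forming and breaking bonds have made 45% of their change in bond order on average at the transition state. The calculation also gives a synchronicity of 0.86 at the transition state.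

Where does the charge sit in the ring? The calculation gives C2 with a charge of 0.46 e at the transition state and O8 with a charge of -0.55 e. On the other side of the ring it gives C6 with a charge of -0.22 e and N9 with a charge of -0.07 e.

Now I need energies, and a convention comes with them: energies are given in electronic energy at B3LYP-D3/TZVP in the gas phase, unless something else is named, and a barrier is counted from the reactant as the data set optimised it on its own. The RGD1 data set gives the energies, at B3LYP-D3/TZVP; ours, on the set's geometries, are the bond orders and charges, at B3LYP-D3(BJ)/def2-SVP; the set assigned the saddle point to this reaction with a trained classifier, and it reports no path followed from it at a DFT level. How high is the climb? The calculation gives a barrier in electronic energy at B3LYP-D3/TZVP in the gas phase (above the reactant as the data set optimised it on its own) that comes to 47.8 kcal/mol. What do the two sides differ by? The calculation gives a reaction energy in electronic energy at B3LYP-D3/TZVP in the gas phase (between the molecules of the two sides, each as the data set optimised it on its own) that comes to -25.1 kcal/mol. For the way back it gives a reverse barrier of 72.9 kcal/mol in electronic energy at B3LYP-D3/TZVP in the gas phase (above the separate products, each as the data set optimised it on its own).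

That leaves the verdicts, item by item. On the forming bond: the blind forecast of 1.95 Å for C2-O8 at the transition state came out 0.18 Å too long. On the breaking carbon-carbon bond: the forecast of 1.85 Å for C6-C2 came out 0.11 Å too long, which counts as a hit. On the position of the saddle point: the blind forecast that the transition state would be central holds: this is a central transition state. On the barrier: the blind forecast of 37.0 kcal/mol for the barrier in electronic energy at B3LYP-D3/TZVP in the gas phase (above the reactant as the data set optimised it on its own) came out 10.8 kcal/mol too low.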